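`O=C1CC[N+:8](=[CH2:3])[N-:4]1.C[C:6]#[C:7]c1ccco1`

A carbonyl group sits on N4, a methyl group on C6 and a furan ring on C7, as the drawing shows: `O=C1CC[N+:8](=[CH2:3])[N-:4]1.C[C:6]#[C:7]c1ccco1>>C[C:6]1=[C:7](c2ccco2)[N:4]2C(=O)CC[N:8]2[CH2:3]1`.

The step drawn here, read from left to right, is a 1,3-dipolar cycloaddition of an azomethine imine to an alkyne.

The first partner, `[CH2:3]=[N+:8]1CCC(=O)[N-:4]1`, is a five-membered ring of two nitrogens, two methylene carbons and a carbonyl carbon. The two ring methylene carbons lie in a row between N8 and the carbonyl carbon. N8 carries the formal positive charge and a double bond to C3, a carbon outside the ring with two hydrogens on it. N4 carries the formal negative charge and stands between N8 and the carbonyl carbon. The second partner, `C[C:6]#[C:7]c1ccco1`, is an alkyne with the triple bond C6-C7. Its furan ring is joined to C7 through the ring carbon next to the furan oxygen.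

On the product side stands `C[C:6]1=[C:7](c2ccco2)[N:4]2C(=O)CC[N:8]2[CH2:3]1`, which has no formal charges. Two bonds form: C3-C6 joins the carbon with two hydrogens to the alkyne carbon with the methyl group, and N4-C7 joins the negatively charged nitrogen to the alkyne carbon with the furan ring. C3-N8 drops to a single bond. C6-C7 drops to a double bond. The new ring runs N8, C3, C6, C7, N4 and back to N8. Both rings of the product have five members and share the nitrogen-nitrogen bond. N4 and N8 are each bonded to three atoms in the product, all by single bonds.

The geometries come from B3LYP-D3(BJ)/def2-SVP and stay the same at both levels; by reaction energy is meant the difference between the separate, relaxed molecules of the two sides; electronic energies in the gas phase are used throughout.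

At B3LYP-D3(BJ)/def2-SVP this step's reaction energy is -59.2 kcal/mol; at B3LYP-D3(BJ)/def2-TZVP it is -48.5 kcal/mol: the reaction energy shifts by +10.7 kcal/mol.

In this class, with 448 steps counted, the same change of level shifts the reaction energy by +9.2 kcal/mol in the median, by +8.2 kcal/mol to +10.2 kcal/mol in eight of ten; not among those counted, this step lies over that span.

As to a further step of the class, add 9.2 kcal/mol to its reaction energy at B3LYP-D3(BJ)/def2-SVP to estimate the one at B3LYP-D3(BJ)/def2-TZVP, with a margin of 1.0 kcal/mol (how far that span reaches from its median); that margin is on the change of level alone.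

Worked on this step, -59.2 kcal/mol plus 9.2 kcal/mol makes -50.0 kcal/mol; the calculation at B3LYP-D3(BJ)/def2-TZVP has -48.5 kcal/mol, a gap of 1.5 kcal/mol, outside the margin; if the 9.2 kcal/mol is left out, the gap comes to 10.7 kcal/mol.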